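Student: In the step `C=[CH:3][C:8](C)(C)[C:9](=O)[NH2:5]>>C[C:8](C)=[C:9]=O.C=[CH:3][NH2:5]`, which bonds change, and what does the saddle point look like?

Begin with the drawn reactant, `C=[CH:3][C:8](C)(C)[C:9](=O)[NH2:5]`. C8 is a quaternary carbon that bears two methyl groups, the vinyl carbon C3 and the amide carbon C9. C9 carries the carbonyl oxygen and the amino nitrogen N5. C3 is one end of a carbon-carbon double bond. In the products, `C[C:8](C)=[C:9]=O` and `C=[CH:3][NH2:5]`, the nitrogen sits on C3. So N5-C3 forms, while C8-C3 breaks and C9-N5 breaks. C8-C9 rises to a double bond. The four reacting atoms C3, C8, C9 and N5 form a ring of four atoms at the transition state.

What would one say from the structures alone? The forecaster reasoned that a four-centre exchange is electronically unfavourable and that two strong sigma bonds are given up. It reasoned further that the products should sit high above the reactant, so the barrier was expected to be very high. The forecaster thought that C9 could take on acylium-like character, supported by its oxygen, which should make the loss of the amino group comparatively easy to begin. The forecaster pictured C8-C3 as a plain carbon-carbon sigma bond with no lone pair to bridge the gap. It expected the amino group to be largely detached from C9 at the saddle point, while C8-C3 should be only moderately stretched. By change in bond order, C9-N5 was expected to be the further advanced of the two breaking bonds.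

The RGD1 data set gives the saddle point and the energies: electronic energies at B3LYP-D3/TZVP in the gas phase, each side as the set optimised it, each molecule on its own. Ours, on the set's geometries, are the bond orders (Wiberg, IAO basis) and the IAO charges, at B3LYP-D3(BJ)/def2-SVP. The set assigned the saddle point to this reaction with a trained classifier, and it reports no path followed from it at a DFT level.

The optimised saddle point has lengths of 1.60 Å for N5-C3 and 1.85 Å for C8-C3 and 1.58 Å for C9-N5 at the transition state. For the carbon-carbon bond, the forecast of 1.90 Å for C8-C3 is 0.05 Å longer than the calculated value and counts as a hit. The bond from the acyl carbon to nitrogen is another matter: the forecast of 2.20 Å for C9-N5 is 0.62 Å longer than the calculated value.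

How far has each bond come? For the two breaking bonds, C8-C3 has made 41% of its change in bond order, and C9-N5 has made 37% of its change in bond order. The blind forecast that C9-N5 would be further along than C8-C3 at the transition state does not hold: at the transition state, C8-C3 and C9-N5 are about equally far along. On the new bond, N5-C3 has made 64% of its change in bond order at the transition state, and at the transition state, N5-C3 is further along than C9-N5. Over the whole ring, the three forming and breaking bonds have made 47% of their change in bond order on average at the transition state, and the transition state is central.

Now the energies. The calculation finds a barrier of 88.2 kcal/mol above the reactant. On that height, the blind forecast of 88.0 kcal/mol for the barrier lies 0.2 kcal/mol under the calculated value and counts as a hit. Comparing the two sides yields a reaction energy that comes to 39.0 kcal/mol. For the way back there is a reverse barrier above the separate products that comes to 49.2 kcal/mol.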